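`C[Si](C)(C)C[C:9]1=[CH:7][C@H:4](C)[O:2]1>>C[Si](C)(C)C[C:9](/[CH:7]=[CH:4]/C)=[O:2]`

`CCOC(=O)[C:9]1=[CH:7][C@@H:4](C)[O:2]1>>CCOC(=O)[C:9](/[CH:7]=[CH:4]/C)=[O:2]`

The pair shown is made of two reactions of a single class: from left to right as drawn, a four-electron ring opening of a 2H-oxete each time.

Only the group on C9 differs between the two reactions: the (trimethylsilyl)methyl member carries a (trimethylsilyl)methyl group, the ethoxycarbonyl member an ethoxycarbonyl group. The left-hand side of each reaction is a four-membered ring of one oxygen and three carbons. Its atoms run from O2 to C9, on to C7 and C4, and back to O2; a double bond joins C9 and C7, and C4 bears a methyl group and a hydrogen. The right-hand side of each reaction is an open chain, with C9 as a carbonyl carbon whose oxygen is O2, and with a double bond between C7 and the methyl-bearing C4. In both reactions O2-C4 breaks, which opens the ring. O2-C9 rises to a double bond, C7-C4 rises to a double bond, and C9-C7 drops to a single bond. On both sides of each reaction, the changed group sits directly on an atom whose bonds change. In the (trimethylsilyl)methyl member a methylene carbon is the atom attached to C9, with silicon one atom further off. In the ethoxycarbonyl member the attached atom is the ester carbonyl carbon, with the ethyl group further off.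

At neither level is a structure relaxed again: reactants and products stand as optimised at B3LYP-D3(BJ)/def2-SVP; one definition serves both members: right-hand side less left-hand side, taken between the reactant and the product, each at its lowest located minimum; only the level changes; the reaction energies stay electronic and in the gas phase; lower means more negative or less positive, and a lower member is named only where the two differ by more than 1.0 kcal/mol. For the reaction energy at M06-2X/def2-TZVP the calculation returns -24.9 kcal/mol for the (trimethylsilyl)methyl member and -22.5 kcal/mol for the ethoxycarbonyl member; the two differ by 2.4 kcal/mol, with the (trimethylsilyl)methyl member the lower. At ωB97M-V/def2-TZVP the reaction energy of the (trimethylsilyl)methyl member is -24.9 kcal/mol and that of the ethoxycarbonyl member -22.7 kcal/mol: the (trimethylsilyl)methyl member is lower in reaction energy by 2.2 kcal/mol. Subtracting the (trimethylsilyl)methyl member's reaction energy from the ethoxycarbonyl member's gives the energy of a formal exchange: the ethoxycarbonyl member's reaction forwards, the (trimethylsilyl)methyl member's backwards. Putting ωB97M-V/def2-TZVP in place of M06-2X/def2-TZVP shifts the (trimethylsilyl)methyl member's reaction energy by 0.0 kcal/mol and the ethoxycarbonyl member's by -0.2 kcal/mol: the difference goes from +2.4 kcal/mol to +2.2 kcal/mol, a change of 0.2 kcal/mol. In this class, where 368 pairs of 264 reactions are counted, a pair's difference changes by a median of 0.4 kcal/mol, against 0.3 kcal/mol for a reaction energy alone, both as sizes; in eight pairs out of ten the change is 0.8 kcal/mol or less; a lower member can be named at M06-2X/def2-TZVP in 296 pairs: at ωB97M-V/def2-TZVP the same member is lower in 280, the other in none, and the call is too close in 16; this pair is part of that count. In the case of one more pair from this class, the difference at ωB97M-V/def2-TZVP can be put equal to the one at M06-2X/def2-TZVP, a rule that is off by 0.8 kcal/mol or less eight times out of ten; of the 296 ranked pairs the ranking survives in 280; for a single reaction energy the median shift, 0.3 kcal/mol, is not above the 0.4 kcal/mol by which a difference changes; the counts compare one setting with the other and give no verdict on either level. In this pair the difference changes by 0.2 kcal/mol, within the rule's 0.8 kcal/mol; the ranking is the same both times: the (trimethylsilyl)methyl member lies lower at M06-2X/def2-TZVP and at ωB97M-V/def2-TZVP.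

How often such an estimate holds was counted on some computed cases of the class; for further cases it may hold less often.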